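The forecaster had the drawn structures and the list of bonds that change, and it had no number from the calculation. The reaction as drawn is `[C-:1]#[O+:9].[H]/N=C(\C)[C:5](=C)[NH2:6]>>[H]/N=C(\C)[C:5](=C)[C:1](=[O:9])[NH2:6]`. Partner A is `[C-:1]#[O+:9]`, which bears C1 and O9, and partner B is `[H]/N=C(\C)[C:5](=C)[NH2:6]`, which bears C5 and N6. On the left stand carbon monoxide and a small molecule in which C5 carries an amino group, a methylene end and a carbon bearing an imine and a methyl group. On the right, C1 sits between C5 and N6 and O9 stays on C1, so the product carries an amide group on C5. Two bonds form and one breaks: C1-C5 and C1-N6 form, and C5-N6 breaks. No catalyst is drawn. For a synthetic chemist this reads as carbon monoxide slipping into the C5-N6 bond.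

The forecaster pictured the nitrogen lone pair reaching for C1, and expected C1-N6 to look like a somewhat stretched single bond at the transition state. The forecaster reasoned that C5-N6 would be the hard part, because the carbon moving from nitrogen to C1 would be a vinylic one and a poor migrating group. It reasoned that donation from the amino nitrogen into the neighbouring alkene would strengthen the C5-N6 bond. The forecaster thought that C5-N6 would have to stretch well past a normal single bond at the transition state. The forecaster argued that a largely formed C1-N6, a long C1-C5 and a partly broken C5-N6 would place the transition state around the middle of the path. The forecaster concluded that cleaving that conjugated bond and moving a vinylic carbon should set the height of the barrier.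

Now to the calculation, where the path runs in one stage. At the transition state C1, C5 and N6 form a ring of three atoms, with the C1-O9 bond outside it. The optimised structure has C1-N6 measuring 1.61 Å at the transition state, against C1-N6 measuring 1.37 Å at the product end of the path. The blind forecast of 1.52 Å for C1-N6 at the transition state was 0.09 Å too short, which counts as a hit. For the breaking bond the path opens with C5-N6 measuring 1.40 Å at the reactant end of the path and arrives at C5-N6 measuring 1.69 Å at the transition state. The forecast of 1.95 Å for C5-N6 was 0.26 Å too long. C5-N6 at the transition state, 1.69 Å, is longer than C1-N6, 1.61 Å. The remaining side of the ring is C1-C5, with C1-C5 measuring 1.72 Å at the transition state, against C1-C5 measuring 1.51 Å at the product end of the path.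

Lengths alone leave open how far each bond has come, and that needs bond orders; the charges are IAO charges and the bond orders are of Wiberg's kind, in the IAO basis, at B3LYP-D3(BJ)/def2-SVP. The saddle point has a C1-N6 bond order of 0.78 at the transition state, a C1-C5 bond order of 0.62 and a C5-N6 bond order of 0.65. The bond to oxygen stands at a C1-O9 bond order of 1.92. Put as progress, C1-C5 stands at 64% of its change in bond order, C1-N6 stands at 64% of its change in bond order, and C5-N6 stands at 43% of its change in bond order. C1-C5 is further along than C5-N6 at the transition state. On average the three forming and breaking bonds stand at 57% of their change in bond order at the transition state. The blind forecast that the transition state would be central holds: the transition state is central.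

Next comes the charge. Between the two molecules, partner B has given up 0.13 e of charge at the transition state, and partner A has taken up 0.13 e of charge at the transition state. On N6 the calculation has -0.49 e on N6 at the reactant end of the path and -0.39 e on N6 at the transition state. On the orbital side, the gap from the HOMO of partner A to the LUMO of partner B at B3LYP-D3(BJ)/def2-SVP, 9.5 eV, is larger than the gap from the HOMO of partner B to the LUMO of partner A at B3LYP-D3(BJ)/def2-SVP, 4.9 eV.

That leaves the energies. Energies are given in electronic energy at ωB97M-V/def2-TZVP//B3LYP-D3(BJ)/def2-SVP in the gas phase, unless something else is named, and a barrier is counted from the complex of the two partners. For the whole step the calculation gives a reaction energy in electronic energy between the minima at the two ends of the path at ωB97M-V/def2-TZVP//B3LYP-D3(BJ)/def2-SVP in the gas phase that comes to -17.5 kcal/mol. The cost of reaching the transition state can be split between the partners. The electronic distortion energy of partner A at B3LYP-D3(BJ)/def2-SVP in the gas phase, 4.3 kcal/mol, is smaller than that of partner B, 49.0 kcal/mol. The 4.3 kcal/mol of electronic energy to distort partner A, the 49.0 kcal/mol of electronic energy to distort partner B and the electronic interaction energy of 28.8 kcal/mol between them add up to the barrier of 82.1 kcal/mol in electronic energy above the separated molecules at B3LYP-D3(BJ)/def2-SVP in the gas phase. Counted from the complex, the step has a barrier in electronic energy above the complex of the two partners at ωB97M-V/def2-TZVP//B3LYP-D3(BJ)/def2-SVP in the gas phase that comes to 87.2 kcal/mol. The blind forecast of 44.0 kcal/mol for the barrier in electronic energy above the complex of the two partners at ωB97M-V/def2-TZVP//B3LYP-D3(BJ)/def2-SVP in the gas phase was 43.2 kcal/mol too low.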